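`CS[C:2](=[S:8])[O:4][C@H:7](C=O)[CH2:9]C(F)(F)F`

Six atoms make up the ring of the saddle point, H9, S8, C2, O4, C7 and C9, in the step `CS[C:2](=[S:8])[O:4][C@H:7](C=O)[CH2:9]C(F)(F)F>>CS[C:2]([SH:8])=[O:4].O=C/[CH:7]=[CH:9]/C(F)(F)F`. The step drawn here, read from left to right, is a Chugaev elimination.

In the reactant, C2 carries the methylthio group and S8 and is joined through O4 to C7. C7 bears the carbonyl group, and its neighbour C9 bears the trifluoromethyl group and H9. H9 passes from C9 to S8: the H9-S8 bond forms, and H9-C9 and C7-O4 break. C9-C7 rises to a double bond, O4-C2 rises to a double bond, and C2-S8 drops to a single bond. The transition state is s-cis: the non-reacting carbonyl group on C7 has its oxygen on the same side of its bond to C7 as the forming double bond C9-C7. The saddle point and the minima on both sides were optimised at B3LYP-D3(BJ)/def2-SVP, and each other level here is a single point on those geometries. How high is the barrier of this step, and how far does that number differ from level to level? What energy separates the two sides?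

The setting, unless another is named: electronic energy, B3LYP-D3(BJ)/def2-SVP, the gas phase, with a barrier measured from the reactant at its lowest located minimum. For the geometry's own level, the calculation gives the step a 38.9 kcal/mol barrier at B3LYP-D3(BJ)/def2-SVP in the gas phase, in electronic energy, above the reactant at its lowest located minimum. The first single point shows a 39.6 kcal/mol barrier at B3LYP/6-31G(d)//B3LYP-D3(BJ)/def2-SVP in the gas phase, in electronic energy, above the reactant at its lowest located minimum. The second has a 39.5 kcal/mol barrier at B3LYP/def2-SVP//B3LYP-D3(BJ)/def2-SVP in the gas phase, in electronic energy, above the reactant at its lowest located minimum. The third brings a 36.4 kcal/mol barrier at B3LYP-D3(BJ)/def2-TZVP//B3LYP-D3(BJ)/def2-SVP in the gas phase, in electronic energy, above the reactant at its lowest located minimum. The two remaining single points use other functionals, and the first of them shows a 45.8 kcal/mol barrier at ωB97M-V/def2-TZVP//B3LYP-D3(BJ)/def2-SVP in the gas phase, in electronic energy, above the reactant at its lowest located minimum. The step then has a 46.0 kcal/mol barrier at ωB97X-D/def2-SVP//B3LYP-D3(BJ)/def2-SVP in the gas phase, in electronic energy, above the reactant at its lowest located minimum at the last one.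

Now the energy between the two sides, with `CSC(=S)O[C@H](C=O)CC(F)(F)F` on the left and `CSC(=O)S` and `O=C/C=C/C(F)(F)F` on the right. The geometry's own level gives a 15.2 kcal/mol reaction energy at B3LYP-D3(BJ)/def2-SVP in the gas phase, in electronic energy, between the separate, relaxed molecules of the two sides. The next two single points show a 9.5 kcal/mol reaction energy at B3LYP/6-31G(d)//B3LYP-D3(BJ)/def2-SVP in the gas phase, in electronic energy, between the separate, relaxed molecules of the two sides and a 7.9 kcal/mol reaction energy at B3LYP/def2-SVP//B3LYP-D3(BJ)/def2-SVP in the gas phase, in electronic energy, between the separate, relaxed molecules of the two sides. Then come a 7.4 kcal/mol reaction energy at B3LYP-D3(BJ)/def2-TZVP//B3LYP-D3(BJ)/def2-SVP in the gas phase, in electronic energy, between the separate, relaxed molecules of the two sides and a 12.4 kcal/mol reaction energy at ωB97M-V/def2-TZVP//B3LYP-D3(BJ)/def2-SVP in the gas phase, in electronic energy, between the separate, relaxed molecules of the two sides. The last single point gives a 16.6 kcal/mol reaction energy at ωB97X-D/def2-SVP//B3LYP-D3(BJ)/def2-SVP in the gas phase, in electronic energy, between the separate, relaxed molecules of the two sides.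

How far does each single point stand from the geometry's own barrier? Set against B3LYP-D3(BJ)/def2-SVP, B3LYP/6-31G(d)//B3LYP-D3(BJ)/def2-SVP moves the barrier, counted from the reactant at its lowest located minimum, by 0.7 kcal/mol: the two values count as about the same; both barriers are in electronic energy in the gas phase. Next, set against B3LYP-D3(BJ)/def2-SVP, B3LYP/def2-SVP//B3LYP-D3(BJ)/def2-SVP moves the barrier, counted from the reactant at its lowest located minimum, by 0.6 kcal/mol: the two values count as about the same; both barriers are in electronic energy in the gas phase. Then, set against B3LYP-D3(BJ)/def2-SVP, B3LYP-D3(BJ)/def2-TZVP//B3LYP-D3(BJ)/def2-SVP lowers the barrier, counted from the reactant at its lowest located minimum, by 2.5 kcal/mol; both barriers are in electronic energy in the gas phase. For the other functionals, set against B3LYP-D3(BJ)/def2-SVP, ωB97M-V/def2-TZVP//B3LYP-D3(BJ)/def2-SVP raises the barrier, counted from the reactant at its lowest located minimum, by 6.9 kcal/mol; both barriers are in electronic energy in the gas phase. Finally, set against B3LYP-D3(BJ)/def2-SVP, ωB97X-D/def2-SVP//B3LYP-D3(BJ)/def2-SVP raises the barrier, counted from the reactant at its lowest located minimum, by 7.1 kcal/mol; both barriers are in electronic energy in the gas phase.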